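`Br[c:5]1[cH:7][cH:2]o[cH:8]1.CS(=O)(=O)[C:1](C)=[CH2:3]`

C2-C1 has to form. C8-C3 has to form. Those are the two new bonds, and nothing breaks outright. C1-C3 drops to a single bond. C2-C7 drops to a single bond, and so does C5-C8. C7-C5 rises to a double bond. I write the change down for the methylsulfonyl member, and I keep these labels for all five: `Br[c:5]1[cH:7][cH:2]o[cH:8]1.CS(=O)(=O)[C:1](C)=[CH2:3]>>CS(=O)(=O)[C@@:1]1(C)[C@@H:2]2O[C@@H:8]([C:5](Br)=[CH:7]2)[CH2:3]1`.

Now I read the partners. The ring partner is `Br[c:5]1[cH:7][cH:2]o[cH:8]1` in every member. Its ring has five atoms, one oxygen and four carbons. Bromine sits on C5. C2 and C8 are the two carbons bonded to oxygen. C8 stands next to C5, and C2 stands next to C7. The other partner brings C1 and C3. C3 is a methylene end. C1 carries a methyl group and the group that varies.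

I check the product next, `C[C@@:1]1(S(C)(=O)=O)[CH2:3][C@H:8]2O[C@@H:2]1[CH:7]=[C:5]2Br`. The double bond stands between C5 and C7, with bromine still on C5. The oxygen stays bonded to C2 and C8 and bridges those two carbons across a new six-membered ring. C3 is now a ring methylene between C1 and C8. C1 is a ring carbon bearing both the methyl group and the varied group. At the transition state of each member, the reacting atoms C1, C2, C7, C5, C8 and C3 form a ring of six atoms.

What differs? Only the group on C1. The partners are `[CH2:3]=[C:1](C)S(C)(=O)=O` for methylsulfonyl, `[CH2:3]=[C:1](C)C=O` for formyl, `[CH2:3]=[C:1](C)C(C)=O` for acetyl, `[CH2:3]=[C:1](C)C#N` for cyano and `[CH2:3]=[C:1](C)[N+](=O)[O-]` for nitro. The group stands directly on a reacting atom. Along the new ring, C1 is one bond from C2 and two bonds from C8.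

I sort the groups by the atom bonded to C1. Sulfur comes in the methylsulfonyl member, and that sulfur also holds two oxygens and a methyl group. Carbon comes in three members: formyl, acetyl and cyano. The formyl and acetyl carbons each hold a double bond to oxygen, with a hydrogen in formyl and a methyl group in acetyl. The cyano carbon holds a triple bond to nitrogen. Nitrogen comes in the nitro member, with a formal positive charge on it and a formal negative charge on one of its oxygens.

Three things are open for me. How high is each barrier? How evenly do the two new bonds come along? Which other quantity goes along with the barrier from member to member?

I need energies now. Unless something else is named, an energy here is an electronic energy at ωB97M-V/def2-TZVP on geometries from B3LYP-D3(BJ)/def2-SVP in the gas phase, and a barrier is counted from the separated molecules. I take the climb itself. The calculation ranks the five members, in rising order of the barrier in electronic energy above the separated molecules at ωB97M-V/def2-TZVP//B3LYP-D3(BJ)/def2-SVP in the gas phase: the methylsulfonyl member, 15.4 kcal/mol; the nitro member, 16.6 kcal/mol; the acetyl member, 19.2 kcal/mol, and the cyano member, 19.9 kcal/mol, and the formyl member, 20.0 kcal/mol, about the same. The five barriers span a range of 4.6 kcal/mol between the lowest and the highest value of the barrier in electronic energy above the separated molecules at ωB97M-V/def2-TZVP//B3LYP-D3(BJ)/def2-SVP in the gas phase in the series.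

On to the saddle points. Bond orders are Wiberg bond orders in the IAO basis, at B3LYP-D3(BJ)/def2-SVP. The transition state is central in all five members. How evenly do the two new bonds change? For all five I have one figure, in rising order of the synchronicity at the transition state: the formyl member, 0.54; the acetyl member, 0.60, and the nitro member, 0.63, about the same; the cyano member, 0.72; the methylsulfonyl member, 0.85. How far have the forming bonds come? On average the two forming bonds stand at 40% of their change in bond order at the transition state of the formyl member. On average the two forming bonds stand at 45% of their change in bond order at the transition state of the methylsulfonyl member.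

Which of the two new bonds has come further in the formyl, acetyl, cyano and nitro members? I go through them in pairs. At the transition state of the formyl member, C2-C1 is less advanced than C8-C3, and C8-C3 is further along than C2-C1 at the transition state of the acetyl member. At the transition state of the cyano member, C2-C1 is less advanced than C8-C3, and C8-C3 is further along than C2-C1 at the transition state of the nitro member.

Now the lengths. C2-C1 is the new bond at the atom with the varied group, and I take that one. Across the optimised structures, in rising order of the length of C2-C1 at the transition state: the methylsulfonyl member, 2.25 Å; the cyano member, 2.39 Å; the nitro member, 2.47 Å; the acetyl member, 2.53 Å; the formyl member, 2.61 Å. Does the C2-C1 distance go along with the barrier here?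

Among the five members, in six of the seven pairs that differ in both, the lower barrier in electronic energy above the separated molecules at ωB97M-V/def2-TZVP//B3LYP-D3(BJ)/def2-SVP in the gas phase goes with the shorter C2-C1 distance at the transition state, in the other one with the longer.

Now the reaction energies. The two sides are the separate partners and the closed product. Computed for all five, in rising order of the reaction energy in electronic energy between the separate, relaxed molecules of the two sides at ωB97M-V/def2-TZVP//B3LYP-D3(BJ)/def2-SVP in the gas phase: the nitro member, -18.7 kcal/mol; the methylsulfonyl member, -17.4 kcal/mol; the cyano member, -15.9 kcal/mol; the acetyl member, -14.8 kcal/mol; the formyl member, -12.2 kcal/mol. Does the reaction energy go along with the barrier here?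

Among the five members, in six of the seven pairs that differ in both, the lower barrier in electronic energy above the separated molecules at ωB97M-V/def2-TZVP//B3LYP-D3(BJ)/def2-SVP in the gas phase goes with the lower reaction energy between the separate, relaxed molecules of the two sides, in the other one with the higher.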